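Which bonds change when this nitrile sulfide adds to this imine, and how high is the barrier?

Let us start at the reactant end and read the structures, with the whole reaction as drawn: `CC(=O)[C:5]#[N+:2][S-:1].N#CC[N:9]=[CH2:6]>>CC(=O)[C:5]1=[N:2][S:1][N:9](CC#N)[CH2:6]1`. The step drawn here, read from left to right, is a 1,3-dipolar cycloaddition of a nitrile sulfide to an imine. This way round is computed here as a rival to the other one; whether partners of these two kinds take it in an experiment is not said here.

Take the left-hand molecule. C5 carries the acetyl group and is drawn with a triple bond to N2. N2 is joined to S1, and N2 bears the formal positive charge while S1 bears the formal negative one. In the other molecule C6 is a methylene end, doubly bonded to N9, and N9 carries the cyanomethyl group.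

Now compare the right-hand side. C5-C6 is a new bond, and S1-N9 is a new bond. The molecule on the right holds a five-membered ring. Reading round it from S1, you pass N2, C5, C6 and N9 and come back to S1. C5-N2 is drawn triple on the left and double on the right. C6-N9 is drawn double on the left and single on the right. The drawing on the right carries no formal charges, and the acetyl and cyanomethyl groups stand on C5 and N9 on both sides. That is what the drawing tells you about the bonds; the rest takes numbers.

The path runs in one stage. For the numbers along the path, barriers are counted from the complex of the two partners; unless something else is named they are given in electronic energy, in the gas phase, at B3LYP-D3(BJ)/def2-SVP. For the bonds, bond orders are Wiberg bond orders in the IAO basis and charges are IAO charges.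

Begin with the atom pairs C5, C6 and S1, N9, the two pairs that are bonded in the ring. At 3% of the stretch of the path in which the bonds change the electronic energy at B3LYP-D3(BJ)/def2-SVP in the gas phase is 7.8 kcal/mol above the complex of the two partners, with C5-C6 at 2.55 Å (bond order 0.06), S1-N9 at 3.02 Å (0.05).

Where does the transition state lie? The transition state comes at 36% of the stretch of the path in which the bonds change. How far have the bond changes come at that point? Judged by how far the bond changes have come at the transition state, 32% on average (under 40% early, over 60% late), the transition state is early; the per cent of the stretch says where it lies on the way, which is another measure. And now your question on the climb: how high is the barrier? The calculation gives a 14.2 kcal/mol barrier in electronic energy above the complex of the two partners at B3LYP-D3(BJ)/def2-SVP in the gas phase, and right beside it stands a 17.6 kcal/mol barrier in electronic energy above the complex of the two partners at ωB97M-V/def2-TZVP//B3LYP-D3(BJ)/def2-SVP in the gas phase.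

Go on to the other side of the saddle point, and keep your eye on C5, C6, S1 and N9. At 75% of the stretch of the path in which the bonds change the electronic energy at B3LYP-D3(BJ)/def2-SVP in the gas phase is 3.9 kcal/mol below the complex of the two partners, with C5-C6 at 1.56 Å (bond order 0.92), S1-N9 at 2.35 Å (0.68). The point at 75% of that stretch is not the path's end: its energy stands 21.5 kcal/mol above the minimum at the product end of the path. The step has a reaction energy in electronic energy between the minima at the two ends of the path at B3LYP-D3(BJ)/def2-SVP in the gas phase that comes to -25.4 kcal/mol. With the geometries unchanged, a better level, ωB97M-V/def2-TZVP, gives this step a reaction energy of -37.3 kcal/mol.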